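The bonds to be made and broken are set by the drawn step: `COc1cccc(/[C:9](C)=[S+:4]/[O-:7])c1.FC(F)(F)[C:8]#[CH:6]>>COc1cccc([C@@:9]2(C)[S:4][O:7][CH:6]=[C:8]2C(F)(F)F)c1`. Two new bonds form, C9-C8 and O7-C6. No bond breaks outright: C9-S4 drops to a single bond, and C8-C6, a triple bond in the alkyne, is a double bond in the product. The formal charges on S4 and O7 are gone on the right-hand side. C9, S4, O7, C6 and C8 now make up a five-membered ring, with the trifluoromethyl group on C8 and with the methyl group and the methoxy-bearing aryl ring on C9, while C6 keeps its hydrogen.

The step drawn here, read from left to right, is a 1,3-dipolar cycloaddition of a sulfine (a thiocarbonyl oxide) to an alkyne.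

The saddle point of this step, where the reacting atoms form a ring of five atoms, and the minima on both sides were optimised at B3LYP-D3(BJ)/def2-SVP. Every other level in this discussion is a single point on those geometries. How high is the barrier at the level that found the geometries? What reaction energy goes with it? And what do the single-point levels give for this same saddle point and the same two sides? What is shown here concerns this one saddle point and nothing beyond it.

Unless something else is named, an energy here is an electronic energy at B3LYP-D3(BJ)/def2-SVP in the gas phase, and a barrier is counted from the separated molecules. For the saddle point, the calculation gives a 6.2 kcal/mol barrier in electronic energy above the separated molecules at B3LYP-D3(BJ)/def2-SVP in the gas phase. The overall step comes with a -64.9 kcal/mol reaction energy in electronic energy between the separate, relaxed molecules of the two sides at B3LYP-D3(BJ)/def2-SVP in the gas phase.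

The next single point, on the same geometries, yields a 15.8 kcal/mol barrier in electronic energy above the separated molecules at B3LYP/6-31G(d)//B3LYP-D3(BJ)/def2-SVP in the gas phase. The overall step then comes with a -54.0 kcal/mol reaction energy in electronic energy between the separate, relaxed molecules of the two sides at B3LYP/6-31G(d)//B3LYP-D3(BJ)/def2-SVP in the gas phase. Going from B3LYP-D3(BJ)/def2-SVP to B3LYP/6-31G(d)//B3LYP-D3(BJ)/def2-SVP, in electronic energy in the gas phase, raises the barrier, counted from the separated molecules, by 9.6 kcal/mol.

The remaining single point, again on those geometries, yields a 16.7 kcal/mol barrier in electronic energy above the separated molecules at ωB97M-V/def2-TZVP//B3LYP-D3(BJ)/def2-SVP in the gas phase. For the overall step, the computed value is a -54.4 kcal/mol reaction energy in electronic energy between the separate, relaxed molecules of the two sides at ωB97M-V/def2-TZVP//B3LYP-D3(BJ)/def2-SVP in the gas phase. Going from B3LYP-D3(BJ)/def2-SVP to ωB97M-V/def2-TZVP//B3LYP-D3(BJ)/def2-SVP, in electronic energy in the gas phase, raises the barrier, counted from the separated molecules, by 10.5 kcal/mol.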